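The bonds that have to be made and broken are read off the reaction as drawn, `[CH2:6]=[S+:7][O-:1].C[C:9](C)=[CH:4]C(F)F>>C[C:9]1(C)[O:1][S:7][CH2:6][C@H:4]1C(F)F`. As drawn, from left to right, this step is a 1,3-dipolar cycloaddition of a sulfine (a thiocarbonyl oxide) to an alkene. Two bonds form, C6-C4 and O1-C9. C6-S7 drops to a single bond, and C4-C9 drops to a single bond. S7-O1 is drawn as a single bond on both sides of the arrow. No atom leaves either molecule: every atom of the two reactants stands in the product. The sulfine `[CH2:6]=[S+:7][O-:1]` is a chain of three heavy atoms. Its methylene carbon C6 bears two hydrogens and is joined by a double bond to S7, and S7 is joined to the terminal oxygen O1. S7 carries a formal positive charge and O1 a formal negative charge, and the molecule is neutral overall. The alkene `C[C:9](C)=[CH:4]C(F)F` has its double bond between C4 and C9, and the two ends of that bond carry different groups. C9 bears two methyl groups, while C4 bears one hydrogen and a difluoromethyl group. As drawn, the methylene end of the sulfine joins C4 and its oxygen end joins C9. At the saddle point the reacting atoms form a ring of five atoms, and the shape is exo. The product `C[C:9]1(C)[O:1][S:7][CH2:6][C@H:4]1C(F)F` contains a new five-membered ring of three carbons, one sulfur and one oxygen, and it has no formal charges. C9 now bears O1 beside its two methyl groups, and C4 bears C6 beside its hydrogen and its difluoromethyl group, with a defined configuration drawn at C4. Both barriers are electronic energies in the gas phase, counted from the separated molecules, on geometries from B3LYP-D3(BJ)/def2-SVP. The barrier of this step: 6.2 kcal/mol at B3LYP-D3(BJ)/def2-SVP; 17.1 kcal/mol at ωB97M-V/def2-TZVP; the move, +10.9 kcal/mol. Among the 423 steps of its class computed alike the median move is +11.7 kcal/mol; between +10.7 kcal/mol and +12.6 kcal/mol lie eight of ten: this step lies inside that span. For a next step of this class computed alike: add the class's median to the barrier at B3LYP-D3(BJ)/def2-SVP and allow for 1.0 kcal/mol: so near the sum came to the barrier at ωB97M-V/def2-TZVP in eight of ten or more of these steps. This step's own sum, 17.9 kcal/mol, misses its barrier at ωB97M-V/def2-TZVP by 0.8 kcal/mol: within the allowance.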